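Two six-membered rings share one edge at one end of this molecule, a benzene ring fused to a pyridine ring, and together they make an isoquinoline. At the other end sits a cage: a bridgehead carbon and a bridgehead nitrogen are tied by three bridges, two of them holding two carbons each and the third holding three atoms. A single carbonyl joins the two ends.

`c1cc2c(cc[cH:3][c:1]2[C:4](=[O:5])[N:7]2[CH:2]3CCN(CC3)C[CH2:6]2)cn1`

You asked what moves in this molecule, and the answer starts at that carbonyl. What happens here is a rotation about the bond from carbon to nitrogen in a tertiary amide. Look at what C4 carries: O5, N7 and C1 of the isoquinoline. C1 stands beside the ring fusion, with C3 as its neighbour on the other side. N7 lies in the three-atom bridge, and it carries C2, the bridgehead carbon with one hydrogen, and C6, a ring carbon with two hydrogens. Those two neighbours differ, and that gives us something to track.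

The drawing leaves several questions open. Which neighbour of N7 sits beside O5? Does N7 keep its shape during the turn? Does the isoquinoline stay still while the amide turns? What does the climb cost, and do the two ends differ in energy?

The neural network potential OrbMol v2 supplied both geometries and energies. Begin with the two neighbours of N7. In the starting form C2 stands on the side of O5, and in the final form C6 does. At the top of the barrier C2 and C6 straddle the carbonyl plane and lean toward O5. Two torsions put angles on that picture, one for each neighbour. The dihedral angle O5-C4-N7-C6 reads 63° at the top of the barrier, against about 180° in the starting form and about -5° in the final form. At the top of the barrier the torsion angle O5-C4-N7-C2 comes to -64°; it is about -5° in the starting form and about 170° in the final form.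

Now look at the atoms of the amide itself. C4-N7 moves from 1.36 Å through 1.44 Å at the top of the barrier to 1.36 Å. In the starting form C4-O5 is 1.22 Å, at the top of the barrier 1.21 Å, in the final form 1.22 Å. In the starting form the total of the bond angles around N7 is 360°, at the top of the barrier about 335°, in the final form 360°.

Then move outward to the aromatic end. The group joined through C4-C1 turns as well. The departure from flat about C4-C1 reads about 5° at the top of the barrier, against about 80° in the starting form and about 70° in the final form. At the top of the barrier C4-C1 is 1.49 Å; it is 1.50 Å in the starting form and 1.51 Å in the final form.

OrbMol v2 aims to copy ωB97M-V with def2-TZVPD. That leaves the cost of the turn. Barriers start from the starting minimum, in gas-phase electronic energy. The path passes over a saddle point 15.4 kcal/mol above the start. A single initial conformer lies behind the barrier. End minus start is 0.2 kcal/mol, too little to call one the lower. Only one of the two paths over the top was computed.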